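Student: How high is the barrier for this azide and this alkyne, and how far does the number differ from level to level?

Tutor: Read the bonds off the reaction as drawn, `C[Si](C)(C)[N:3]=[N+:1]=[N-:2].Clc1ccc([C:7]#[CH:4])cc1>>C[Si](C)(C)[n:3]1[n:1][n:2][cH:4][c:7]1-c1ccc(Cl)cc1`. Two bonds have to form, N3-C7 and N2-C4. On the left, N3-N1 and N1-N2 belong to the azide chain and C7-C4 is the triple bond of the alkyne; on the right, all three stand in a ring of five atoms. None of the three is cut, and each gives up bond order along the path. The trimethylsilyl group stays on N3, the chlorophenyl ring stays on C7, and the hydrogen stays on C4. The step drawn here, read from left to right, is a 1,3-dipolar cycloaddition of an azide to an alkyne.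

The saddle point, where the reacting atoms form a ring of five atoms, was optimised at B3LYP-D3(BJ)/def2-SVP, and so were the minima on both sides. Each of the other levels is a single point on those geometries. That leaves three open questions. How high is the barrier at the geometry's own level? What is the reaction energy there? And how far do these numbers differ at each of the other levels?

The level is B3LYP-D3(BJ)/def2-SVP in the gas phase, the energies are given in electronic energy and a barrier is counted from the separated molecules, unless something else is named. In the calculation the step has a barrier that comes to 14.8 kcal/mol above the separated molecules, in electronic energy at B3LYP-D3(BJ)/def2-SVP in the gas phase. The reaction as a whole comes out with a reaction energy of -65.7 kcal/mol between the separate, relaxed molecules of the two sides, in electronic energy at B3LYP-D3(BJ)/def2-SVP in the gas phase.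

Now the other levels, one name at a time, and within a name one basis set and then the other. What does M06-2X/6-31G(d) give? The step carries a barrier that comes to 18.8 kcal/mol above the separated molecules, in electronic energy at M06-2X/6-31G(d)//B3LYP-D3(BJ)/def2-SVP in the gas phase. Going from B3LYP-D3(BJ)/def2-SVP to M06-2X/6-31G(d)//B3LYP-D3(BJ)/def2-SVP, in electronic energy in the gas phase, raises the barrier, counted from the separated molecules, by 4.0 kcal/mol. The reaction itself comes out with a reaction energy of -71.2 kcal/mol between the separate, relaxed molecules of the two sides, in electronic energy at M06-2X/6-31G(d)//B3LYP-D3(BJ)/def2-SVP in the gas phase.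

With the same name and another basis set, the step carries a barrier that comes to 23.8 kcal/mol above the separated molecules, in electronic energy at M06-2X/def2-TZVP//B3LYP-D3(BJ)/def2-SVP in the gas phase. Going from B3LYP-D3(BJ)/def2-SVP to M06-2X/def2-TZVP//B3LYP-D3(BJ)/def2-SVP, in electronic energy in the gas phase, raises the barrier, counted from the separated molecules, by 9.0 kcal/mol. For the two sides the calculation has a reaction energy of -61.8 kcal/mol between the separate, relaxed molecules of the two sides, in electronic energy at M06-2X/def2-TZVP//B3LYP-D3(BJ)/def2-SVP in the gas phase.

Next name: what does ωB97X-D/def2-SVP give? The step carries a barrier that comes to 18.7 kcal/mol above the separated molecules, in electronic energy at ωB97X-D/def2-SVP//B3LYP-D3(BJ)/def2-SVP in the gas phase. Going from B3LYP-D3(BJ)/def2-SVP to ωB97X-D/def2-SVP//B3LYP-D3(BJ)/def2-SVP, in electronic energy in the gas phase, raises the barrier, counted from the separated molecules, by 3.9 kcal/mol. The reaction itself comes out with a reaction energy of -72.7 kcal/mol between the separate, relaxed molecules of the two sides, in electronic energy at ωB97X-D/def2-SVP//B3LYP-D3(BJ)/def2-SVP in the gas phase.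

With the same name and another basis set, the step carries a barrier that comes to 19.8 kcal/mol above the separated molecules, in electronic energy at ωB97X-D/6-311+G(d,p)//B3LYP-D3(BJ)/def2-SVP in the gas phase. Going from B3LYP-D3(BJ)/def2-SVP to ωB97X-D/6-311+G(d,p)//B3LYP-D3(BJ)/def2-SVP, in electronic energy in the gas phase, raises the barrier, counted from the separated molecules, by 5.0 kcal/mol. For the two sides the calculation has a reaction energy of -68.3 kcal/mol between the separate, relaxed molecules of the two sides, in electronic energy at ωB97X-D/6-311+G(d,p)//B3LYP-D3(BJ)/def2-SVP in the gas phase.

One name remains: what does ωB97M-V/def2-TZVP give? The step carries a barrier that comes to 20.8 kcal/mol above the separated molecules, in electronic energy at ωB97M-V/def2-TZVP//B3LYP-D3(BJ)/def2-SVP in the gas phase. Going from B3LYP-D3(BJ)/def2-SVP to ωB97M-V/def2-TZVP//B3LYP-D3(BJ)/def2-SVP, in electronic energy in the gas phase, raises the barrier, counted from the separated molecules, by 6.0 kcal/mol. The reaction itself comes out with a reaction energy of -66.1 kcal/mol between the separate, relaxed molecules of the two sides, in electronic energy at ωB97M-V/def2-TZVP//B3LYP-D3(BJ)/def2-SVP in the gas phase.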